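I start with what is drawn: `CCC[C:5](C)=[CH2:9].C[C:8](=[O:2])[O:10][OH:7]>>CCC[C@@:5]1(C)[CH2:9][O:7]1.C[C:8]([OH:2])=[O:10]`. C5 carries a methyl group and a propyl chain, and C9 is the methylene end of the double bond. On the other molecule, O7 bears H7 and is joined to O10. O10 sits on C8, which also holds a methyl group and the double-bonded O2. As drawn, from left to right, this step is an epoxidation of an alkene by a peracid (the Prilezhaev reaction). Now the bonds, one by one. C9-O7 forms and C5-O7 forms, so O7 bridges the two carbons. C5, C9 and O7 make a three-membered ring in the product. O7-O10 breaks and O7-H7 breaks. H7-O2 forms. C9-C5 drops to a single bond. O10-C8 rises to a double bond and C8-O2 drops to a single bond, so the second product has the former H7 on O2.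

Three things stay open. How high is the barrier? What is the reaction energy? How far do these numbers differ from level to level? The saddle point and the minima on both sides were optimised at B3LYP-D3(BJ)/def2-SVP, and every other level is a single point on those geometries. The setting, unless another is named: electronic energy, B3LYP-D3(BJ)/def2-SVP, the gas phase; a barrier is measured from the separated molecules.

I begin at the geometry's own level. The calculation gives the step a barrier of 9.3 kcal/mol at B3LYP-D3(BJ)/def2-SVP in the gas phase, in electronic energy, above the separated molecules. For the whole step I write down a -49.2 kcal/mol reaction energy at B3LYP-D3(BJ)/def2-SVP in the gas phase, in electronic energy, between the separate, relaxed molecules of the two sides.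

Now I change the basis set alone, to B3LYP-D3(BJ)/def2-TZVP. Here I get a barrier of 11.2 kcal/mol at B3LYP-D3(BJ)/def2-TZVP//B3LYP-D3(BJ)/def2-SVP in the gas phase, in electronic energy, above the separated molecules. Beside it I note a -46.4 kcal/mol reaction energy at B3LYP-D3(BJ)/def2-TZVP//B3LYP-D3(BJ)/def2-SVP in the gas phase, in electronic energy, between the separate, relaxed molecules of the two sides. Set against B3LYP-D3(BJ)/def2-SVP, B3LYP-D3(BJ)/def2-TZVP//B3LYP-D3(BJ)/def2-SVP raises the barrier, counted from the separated molecules, by 1.9 kcal/mol, both in electronic energy in the gas phase.

Then I change functional and basis set both, to ωB97X-D/6-311+G(d,p). The step now has a barrier of 17.9 kcal/mol at ωB97X-D/6-311+G(d,p)//B3LYP-D3(BJ)/def2-SVP in the gas phase, in electronic energy, above the separated molecules. It comes with a -53.8 kcal/mol reaction energy at ωB97X-D/6-311+G(d,p)//B3LYP-D3(BJ)/def2-SVP in the gas phase, in electronic energy, between the separate, relaxed molecules of the two sides. Set against B3LYP-D3(BJ)/def2-SVP, ωB97X-D/6-311+G(d,p)//B3LYP-D3(BJ)/def2-SVP raises the barrier, counted from the separated molecules, by 8.6 kcal/mol, both in electronic energy in the gas phase.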